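Three bonds to watch in `COC(=O)c1ccc(N2[CH2:6][CH:2]=[CH:9][CH2:3]2)cc1>>COC(=O)c1ccc(-n2[cH:6][cH:2][cH:9][cH:3]2)cc1.[H][H]`: H6-H3 forms, H6-C6 breaks and C3-H3 breaks. Read the left side with me. You have a five-membered ring with one nitrogen in it. Going round from the nitrogen, you meet C6, C2, C9 and C3. The double bond sits between C2 and C9, and C6 and C3 are the two ring carbons joined to the nitrogen. Each of them carries two hydrogens, and H6 on C6 and H3 on C3 are the ones that leave. Outside the ring, the nitrogen carries a benzene ring with the ester group at the opposite position. That outer part is drawn alike on both sides of the arrow, so you can set it aside and keep your eyes on the ring. On the right side you find `COC(=O)c1ccc(-n2cccc2)cc1`, whose ring has four carbons with one hydrogen each, and the two departing hydrogens stand joined as a molecule of their own, `[H][H]`.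

As drawn, from left to right, this step is a loss of dihydrogen from a five-membered ring (a 1,4-elimination across the ring).

Two things about this step stay open as you read it: where the transition state lies, and in what order the bonds change. The path runs in one stage. You need the ground rules for the numbers before we walk along it. Unless something else is named, an energy here is an electronic energy at B3LYP-D3(BJ)/def2-SVP in the gas phase and a barrier is counted from the minimum at the reactant end of the path. Likewise, the bond orders are of Wiberg's kind, in the IAO basis.

Now put your eye on H6 and H3, and on the two carbons that hold them, C6 and C3. 4% into the stretch of the path in which the bonds change, the electronic energy at B3LYP-D3(BJ)/def2-SVP in the gas phase stands at 30.4 kcal/mol above the minimum at the reactant end of the path; H6-H3 is 1.66 Å long (bond order 0.05), H6-C6 is 1.19 Å long (0.85), C3-H3 is 1.19 Å long (0.86). Where does the transition state lie on this path? 36% of the stretch of the path in which the bonds change lies before the transition state. And how do you class that position? Early or late is judged here by the bond orders: on average the three forming and breaking bonds have come 45% of their way at the transition state (early under 40%, late over 60%), which makes it central; the place on the way, in per cent of the stretch, is a second measure. How high does the path climb at that saddle point? The climb comes out as a barrier of 55.9 kcal/mol at B3LYP-D3(BJ)/def2-SVP in the gas phase, in electronic energy, above the minimum at the reactant end of the path. Beside it stands a barrier of 57.1 kcal/mol at ωB97M-V/def2-TZVP//B3LYP-D3(BJ)/def2-SVP in the gas phase, in electronic energy, above the minimum at the reactant end of the path.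

Now the order. Do H6-C6 and C3-H3 go together or one after the other? Along the path H6-C6 and C3-H3 change together. What about H6-C6 and H6-H3? Along the path H6-C6 and H6-H3 change together. Where does each of the three reach the middle of its change? H6-C6 is half changed at 37% of the stretch of the path in which the bonds change, C3-H3 is half changed at 37% of that stretch and H6-H3 is half changed at 41% of that stretch. And at the transition state, how do H6-C6 and C3-H3 stand against each other? At the transition state, H6-C6 and C3-H3 are about equally far along.

Go back to H6 and H3 and to the two carbons C6 and C3. 76% into the stretch of the path in which the bonds change, the electronic energy at B3LYP-D3(BJ)/def2-SVP in the gas phase stands at 35.7 kcal/mol above the minimum at the reactant end of the path; H6-H3 is 0.78 Å long (bond order 0.86), H6-C6 is 1.92 Å long (0.09), C3-H3 is 1.92 Å long (0.09). The path goes on beyond the point at 76% of that stretch: the energy there is still 24.4 kcal/mol above the minimum at the product end of the path. The calculation gives an 11.3 kcal/mol reaction energy at B3LYP-D3(BJ)/def2-SVP in the gas phase, in electronic energy, between the minima at the two ends of the path.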